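Student: How high is the barrier when these two molecules join, and how much does that number change from one level of theory to another?

Tutor: Start with what the drawing shows: `[H]/[N:5]=[C:2](\C)O.C/[N:1]=[CH:6]/N>>C[N:1]1[CH:6](N)[NH:5][C:2]1(C)O`. In the first molecule, C2 carries a methyl group and a hydroxyl group and is double-bonded to N5, which carries a hydrogen. In the second, C6 carries an amino group and a hydrogen and is double-bonded to N1, which carries a methyl group. Two bonds must form, C6-N5 and N1-C2. C6-N1 drops to a single bond, and so does C2-N5. The product holds a ring of four atoms, N1, C6, N5 and C2, with the amino group on C6 and both the methyl and the hydroxyl group on C2. At the saddle point, the reacting atoms form a ring of four atoms.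

The saddle point and the minima on both sides were optimised at B3LYP-D3(BJ)/def2-SVP, and each other level is a single point on those structures. That leaves two questions for you to keep apart. How high is the saddle point at the level that found it? And what does each of the other levels give for this step?

Take the first question now. What follows is electronic energy at B3LYP-D3(BJ)/def2-SVP in the gas phase wherever nothing else is named, with each barrier counted from the separated molecules. On that footing, the step has a barrier in electronic energy above the separated molecules at B3LYP-D3(BJ)/def2-SVP in the gas phase that comes to 49.0 kcal/mol.

What about a single point at M06-2X/def2-TZVP? Here the step has a barrier in electronic energy above the separated molecules at M06-2X/def2-TZVP//B3LYP-D3(BJ)/def2-SVP in the gas phase that comes to 53.6 kcal/mol. In electronic energy in the gas phase, the change from B3LYP-D3(BJ)/def2-SVP to M06-2X/def2-TZVP//B3LYP-D3(BJ)/def2-SVP raises the barrier, counted from the separated molecules, by 4.5 kcal/mol.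

Now the remaining level, ωB97M-V/def2-TZVP. The calculation arrives at a barrier in electronic energy above the separated molecules at ωB97M-V/def2-TZVP//B3LYP-D3(BJ)/def2-SVP in the gas phase that comes to 52.2 kcal/mol. In electronic energy in the gas phase, the change from B3LYP-D3(BJ)/def2-SVP to ωB97M-V/def2-TZVP//B3LYP-D3(BJ)/def2-SVP raises the barrier, counted from the separated molecules, by 3.1 kcal/mol.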